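One bond has to form and one has to break in `C/[CH:4]=[CH:7]/[CH2:2][CH2:5]/[CH:9]=[CH:8]/c1cc(F)cc(F)c1>>C[C@@H:4]([CH:7]=[CH2:2])[C@H:8](c1cc(F)cc(F)c1)[CH:9]=[CH2:5]`: C4-C8 is the new bond, and C2-C5 is lost. Read along the chain of `C/[CH:4]=[CH:7]/[CH2:2][CH2:5]/[CH:9]=[CH:8]/c1cc(F)cc(F)c1`, the six carbons C4, C7, C2, C5, C9 and C8 stand in a row. C4 carries the methyl group and is double-bonded to C7. C8 carries the difluorophenyl ring and is double-bonded to C9. C2 and C5 are the two methylene carbons in the middle, joined by the single bond that has to go. In the same step C7-C2 rises to a double bond, C5-C9 rises to a double bond, C4-C7 drops to a single bond and C9-C8 drops to a single bond. The product therefore has a vinyl group on C4 and another on C8, and each of these two carbons now bears four different groups.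

The drawn bonds leave a fork open: both paths make C4-C8, both break C2-C5, and both start from the same structure. They go by two names, boat and chair. In each, the reacting atoms form a ring of six atoms at the saddle point, and these lie roughly as in the boat form of cyclohexane on one path and roughly as in its chair form on the other. The boat path ends at `[CH2:2]=[CH:7][C@H:4](C)[C@@H:8]([CH:9]=[CH2:5])c1cc(F)cc(F)c1` and the chair path at `[CH2:2]=[CH:7][C@@H:4](C)[C@@H:8]([CH:9]=[CH2:5])c1cc(F)cc(F)c1`; as drawn, these two structures differ in the configuration at C4. How far has each of the two bonds come at each saddle point? How high is each barrier from the shared reactant? Do the two products differ in energy?

The yardstick along each path is the change in bond order, and the bond orders are of Wiberg's kind, in the IAO basis, at B3LYP-D3(BJ)/def2-SVP. Take the boat path. C4-C8 stands at 36% of its change in bond order at the boat transition state, and C2-C5 stands at 73% of its change in bond order. In the ordering of the two bonds on this path, at the boat transition state, C2-C5 is further along than C4-C8. Now the chair path, with the same pair of bonds. C4-C8 stands at 44% of its change in bond order at the chair transition state, and C2-C5 stands at 65% of its change in bond order.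

Energies come in at this point, and unless something else is named, an energy here is an electronic energy at ωB97M-V/def2-TZVP on geometries from B3LYP-D3(BJ)/def2-SVP in the gas phase and a barrier is counted from the reactant at its lowest located minimum. From the shared reactant, going from the chair path to the boat path raises the barrier in electronic energy above the reactant at its lowest located minimum at ωB97M-V/def2-TZVP//B3LYP-D3(BJ)/def2-SVP in the gas phase by 8.1 kcal/mol, from 39.2 kcal/mol to 47.3 kcal/mol. As the verdict on these two barriers, the chair path is favoured over the boat path, of the paths computed. At the far end of each path, the reaction energy in electronic energy between the reactant and the product, each at its lowest located minimum at ωB97M-V/def2-TZVP//B3LYP-D3(BJ)/def2-SVP in the gas phase on the chair path, 5.1 kcal/mol, and that on the boat path, 4.8 kcal/mol, are about the same.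

Where, then, do the two transition states differ? The overall progress of the bonds comes up for inspection here: the mean share of their change in bond order that the two forming and breaking bonds have made at the chair transition state, 55%, and that at the boat transition state, 54%, are about the same. On the place of each saddle point along its path, the transition state is central in both paths. How evenly do the two bonds share the change on each path? The synchronicity at the boat transition state, 0.66, is smaller than that at the chair transition state, 0.81. Bond by bond, the share of its change in bond order that C4-C8 has made at the chair transition state, 44%, is larger than that at the boat transition state, 36%, and the share of its change in bond order that C2-C5 has made at the boat transition state, 73%, is larger than that at the chair transition state, 65%. One further pair of barriers remains: the barrier in electronic energy above the reactant at its lowest located minimum at B3LYP-D3(BJ)/def2-SVP in the gas phase on the boat path, 39.3 kcal/mol, is higher than that on the chair path, 33.7 kcal/mol.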